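If `N#Cc1cccc([N:1]=[N+:8]=[N-:3])c1` meets `N#CC[CH:7]=[CH2:2]`, which atoms end up joined to which?

Let us start with the bonds. Two new bonds have to form, each running from one end of the nitrogen chain to one end of the double bond. Take the labels in turn. N1 carries the benzene ring, N8 is the middle nitrogen with the formal plus charge, and N3 is the terminal nitrogen with the formal minus charge. On the other molecule, C2 is the methylene end of the double bond, and C7 carries the cyanomethyl group. N1 can bond to either carbon, and N3 then takes the one that remains. That gives a fork with two branches.

One branch is drawn as `N#Cc1cccc([N:1]=[N+:8]=[N-:3])c1.N#CC[CH:7]=[CH2:2]>>N#CC[C@@H:7]1[N:3]=[N:8][N:1](c2cccc(C#N)c2)[CH2:2]1`. Here N1-C2 forms and N3-C7 forms, and the substituted carbon C7 ends up on the terminal nitrogen: this is the substituted carbon at terminal nitrogen path. The other branch is drawn as `N#Cc1cccc([N:1]=[N+:8]=[N-:3])c1.N#CC[CH:7]=[CH2:2]>>N#CC[C@@H:7]1[N:1](c2cccc(C#N)c2)[N:8]=[N:3][CH2:2]1`. Here N1-C7 forms and N3-C2 forms, and C7 ends up on the nitrogen that carries the benzene ring: this is the substituted carbon at substituted nitrogen path.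

As for what is lost, no pair of atoms comes apart on either branch. On both, C2-C7 drops to a single bond and N1-N8 drops to a single bond. The products are `N#CC[C@H:7]1[CH2:2][N:1](c2cccc(C#N)c2)[N:8]=[N:3]1` and `N#CC[C@H:7]1[CH2:2][N:3]=[N:8][N:1]1c1cccc(C#N)c1`, each with a five-membered ring built from N1, N8, N3, C2 and C7. In one, the ring carbon bonded to N1 is the methylene C2; in the other, it is C7.

Two things stay open. What does each transition state look like? And how high is each barrier?

A word on terms, for what comes next: bond orders are Wiberg bond orders in the IAO basis, at B3LYP-D3(BJ)/def2-SVP.

Start with the substituted carbon at terminal nitrogen path. At its transition state the reacting atoms form a ring of five atoms. How long are the two forming bonds there? In the optimised structure, N1-C2 at the transition state of the substituted carbon at terminal nitrogen path, 2.13 Å, and N3-C7, 2.13 Å, are about the same. And how much of the change in bond order have they made? N1-C2 has made 35% of its change in bond order at the transition state of the substituted carbon at terminal nitrogen path, and N3-C7 has made 37% of its change in bond order.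

Now go back to the fork and take the substituted carbon at substituted nitrogen path, where N1 meets C7 and N3 meets C2. The reacting atoms again form a ring of five atoms at the transition state. Here the calculation finds that N3-C2 at the transition state of the substituted carbon at substituted nitrogen path, 2.07 Å, is shorter than N1-C7, 2.18 Å. Bond order comes next: N1-C7 has made 32% of its change in bond order at the transition state of the substituted carbon at substituted nitrogen path, and N3-C2 has made 41% of its change in bond order.

We now have two structures to put heights on. Both paths begin from the two molecules you asked about. Unless something else is named, barriers are counted from the separated molecules and given in electronic energy, in the gas phase, at ωB97M-V/def2-TZVP//B3LYP-D3(BJ)/def2-SVP. Side by side, the barrier in electronic energy above the separated molecules at ωB97M-V/def2-TZVP//B3LYP-D3(BJ)/def2-SVP in the gas phase on the substituted carbon at substituted nitrogen path, 18.0 kcal/mol, and that on the substituted carbon at terminal nitrogen path, 17.6 kcal/mol, are about the same.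

How wide is that gap, and what does it mean for the fork? The barrier in electronic energy above the separated molecules at ωB97M-V/def2-TZVP//B3LYP-D3(BJ)/def2-SVP in the gas phase of the substituted carbon at terminal nitrogen path and that of the substituted carbon at substituted nitrogen path lie 0.4 kcal/mol apart, which counts as about the same. The substituted carbon at terminal nitrogen path and the substituted carbon at substituted nitrogen path lie too close to name a winner.

What else can we lay next to each other? Take the place of each saddle point along its path: the transition state is early in both paths. Take the two products as well, each with its own ring: the reaction energy in electronic energy between the separate, relaxed molecules of the two sides at ωB97M-V/def2-TZVP//B3LYP-D3(BJ)/def2-SVP in the gas phase on the substituted carbon at substituted nitrogen path, -30.7 kcal/mol, and that on the substituted carbon at terminal nitrogen path, -31.6 kcal/mol, are about the same. One comparison remains, to read beside the first pair of barriers: the barrier in electronic energy above the separated molecules at B3LYP-D3(BJ)/def2-SVP in the gas phase on the substituted carbon at substituted nitrogen path, 11.6 kcal/mol, and that on the substituted carbon at terminal nitrogen path, 11.5 kcal/mol, are about the same.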